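Let us look at which groups sit on the reacting atoms in the reaction on the board: `FC(F)(F)/[N:4]=[CH:2]/[C:3]1=[C:5]([CH3:7])CCC1>>FC(F)(F)[NH:4]/[CH:2]=[C:3]1/CCC[C:5]1=[CH2:7]`. N4 carries the trifluoromethyl group and stands doubly bound to C2. C2 bears one hydrogen and is joined to C3. C3 is doubly bound to C5, and C5 carries the methyl carbon C7, which holds H7. The ring has five members. The step drawn here, read from left to right, is a [1,5] sigmatropic shift of hydrogen from a methyl group, cis to the imine carbon and facing the lone pair of nitrogen, to the nitrogen of a 1-azadiene, giving a dienamine. As drawn, the H7-N4 bond forms and the H7-C7 bond breaks. C7-C5 rises to a double bond, C3-C2 rises to a double bond, C5-C3 drops to a single bond and C2-N4 drops to a single bond.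

What should we look for from the structures alone? One would expect a costly crossing for H7. The forecaster reasoned that H7 would have to sit partway across a cyclic arrangement while the pi system was partly disrupted. The forecaster reasoned that the trifluoromethyl group would pull electron density from the lone pair on N4 and that N4 would then be a poorer acceptor. The barrier should therefore lie on the high side. The forecaster judged that giving up the ring alkene and the carbon-nitrogen double bond for a terminal alkene and the H7-N4 bond should leave the product above the reactant. The forecaster concluded that the transition state should then be late. The forecaster also reasoned that the cyclic array would couple the two bond changes. It expected them to change together in one stage, with no intermediate.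

Before we walk along the path, a word on our ground rules: what follows is electronic energy at B3LYP-D3(BJ)/def2-SVP in the gas phase, with each barrier counted from the minimum at the reactant end of the path, wherever nothing else is named. And for the bonds, the charges are IAO charges and the bond orders are of Wiberg's kind, in the IAO basis.

Where along the path does the transition state lie? The transition state comes at 41% of the stretch of the path in which the bonds change. We keep our eyes on H7 and its bonds to C7 and N4: 41% of the way along the stretch of the path in which the bonds change, the electronic energy at B3LYP-D3(BJ)/def2-SVP in the gas phase lies 27.9 kcal/mol above the minimum at the reactant end of the path; H7-N4 measures 1.32 Å (bond order 0.44), H7-C7 measures 1.41 Å (0.43). As for the character of this saddle point, the blind forecast that the transition state would be late does not hold: judged by how far the bond changes have come at the transition state, 52% on average (under 40% early, over 60% late), the transition state is central; the per cent of the stretch says where it lies on the way, which is another measure.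

Do the two bonds change together or one after the other? H7-N4 reaches half of its change at 41% of the stretch of the path in which the bonds change, and H7-C7 reaches half of its change at 39% of that stretch. The blind forecast that the two bonds would change together along the path is left without a verdict here. The shape of the whole path comes next: the forecast that the path would run in one stage holds: the path has a single stage.

Now we write the height of the saddle point on the board, and the calculation gives a 31.4 kcal/mol barrier at ωB97M-V/def2-TZVP//B3LYP-D3(BJ)/def2-SVP in the gas phase, in electronic energy, above the minimum at the reactant end of the path. Next to it goes a 27.9 kcal/mol barrier at B3LYP-D3(BJ)/def2-SVP in the gas phase, in electronic energy, above the minimum at the reactant end of the path. The blind forecast of 38.0 kcal/mol for the barrier in electronic energy above the minimum at the reactant end of the path at B3LYP-D3(BJ)/def2-SVP in the gas phase turned out 10.1 kcal/mol too high.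

Then H7-N4 and H7-C7 come up on the board once again: 99% of the way along the stretch of the path in which the bonds change, the electronic energy at B3LYP-D3(BJ)/def2-SVP in the gas phase lies 11.4 kcal/mol above the minimum at the reactant end of the path; H7-N4 measures 1.02 Å (bond order 0.82), H7-C7 measures 1.97 Å (0.05). At 99% of that stretch the path is not yet at its end: the energy there lies 6.4 kcal/mol above the minimum at the product end of the path. The step comes with a 5.0 kcal/mol reaction energy at B3LYP-D3(BJ)/def2-SVP in the gas phase, in electronic energy, between the minima at the two ends of the path.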